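`N#Cc1cccc([C@@H:5]2[CH:3]=[CH:6][CH2:7][O:9][S@@:1]2=O)c1`

Start with what you can see on the drawing. C5 carries a benzene ring with a cyano group on it, and C5 is bonded to S1 and to C3. O9 leads from S1 to the methylene carbon C7, and C3 and C6 share the ring's double bond.

Here is the step as drawn: `N#Cc1cccc([C@@H:5]2[CH:3]=[CH:6][CH2:7][O:9][S@@:1]2=O)c1>>N#Cc1cccc(/[CH:5]=[CH:3]\[CH:6]=[CH2:7])c1.O=[S:1]=[O:9]`.

As drawn, from left to right, this step is a retro-hetero-Diels-Alder loss of sulfur dioxide from a sultine to a diene.

Which bonds change? C5-S1 and C7-O9 break. C3-C6 drops to a single bond, while C5-C3, C6-C7 and S1-O9 each rise to a double bond.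

What would you expect from the structures alone? The forecaster reasoned that the sulfur-carbon and sulfur-oxygen single bonds were fairly weak. The aryl group on C5 should stabilize the transition state somewhat by conjugation with the developing C5-C3 double bond. The forecaster concluded that these points would keep the barrier down.

The other end of the step would rest on a trade. The forecaster reasoned that two sigma bonds were exchanged for one extra pi bond and the strong sulfur-oxygen double bond of free sulfur dioxide. The diene should gain conjugation with the aryl ring, and the cis geometry at C5-C3 should cost a little.

So how high is the barrier? What follows is electronic energy at ωB97M-V/def2-TZVP on geometries from B3LYP-D3(BJ)/def2-SVP in the gas phase wherever nothing else is named, with each barrier counted from the reactant at its lowest located minimum. The calculation arrives at a barrier of 31.8 kcal/mol in electronic energy above the reactant at its lowest located minimum at ωB97M-V/def2-TZVP//B3LYP-D3(BJ)/def2-SVP in the gas phase. The blind forecast of 26.0 kcal/mol for the barrier in electronic energy above the reactant at its lowest located minimum at ωB97M-V/def2-TZVP//B3LYP-D3(BJ)/def2-SVP in the gas phase lies 5.8 kcal/mol under the calculated value.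

Now change the kind of energy. Include the vibrational ground state and you reach a barrier of 30.2 kcal/mol in electronic energy with zero-point energy above the reactant at its lowest located minimum at ωB97M-V/def2-TZVP//B3LYP-D3(BJ)/def2-SVP in the gas phase.

What is the enthalpy of activation? It is the heat needed at constant pressure to carry a mole of reactant up to the saddle point.

Here that quantity stands as a barrier of 30.3 kcal/mol in enthalpy above the reactant at its lowest located minimum at ωB97M-V/def2-TZVP//B3LYP-D3(BJ)/def2-SVP in the gas phase. Next comes a barrier of 30.3 kcal/mol in free energy (harmonic, 1 atm) above the reactant at its lowest located minimum at ωB97M-V/def2-TZVP//B3LYP-D3(BJ)/def2-SVP in the gas phase. Treat the low modes differently and move the standard state, and you have a barrier of 30.2 kcal/mol in free energy (low modes after Grimme, 1 M) above the reactant at its lowest located minimum at ωB97M-V/def2-TZVP//B3LYP-D3(BJ)/def2-SVP in the gas phase.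

What do other levels say on the same geometries? The barrier in electronic energy above the reactant at its lowest located minimum in the gas phase, always with the saddle point and the minima on both sides as optimised at B3LYP-D3(BJ)/def2-SVP, comes to 22.6 kcal/mol at B3LYP-D3(BJ)/def2-SVP, 22.1 kcal/mol at B3LYP-D3(BJ)/6-31G(d), 31.4 kcal/mol at M06-2X/def2-TZVP, 27.2 kcal/mol at PBE0-D3(BJ)/def2-TZVP and 31.8 kcal/mol at ωB97M-V/def2-TZVP. Take one shift as an example. Set against B3LYP-D3(BJ)/def2-SVP, M06-2X/def2-TZVP//B3LYP-D3(BJ)/def2-SVP raises the barrier, counted from the reactant at its lowest located minimum, by 8.8 kcal/mol, both in electronic energy in the gas phase.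

And a continuum around the molecule? Going from the gas phase to the SMD (solvation model based on density) continuum model of acetonitrile at B3LYP-D3(BJ)/def2-SVP, in electronic energy, moves the barrier, counted from the reactant at its lowest located minimum, by 0.2 kcal/mol, which counts as about the same. Turn to the other solvent: going from the gas phase to the SMD (solvation model based on density) continuum model of toluene at B3LYP-D3(BJ)/def2-SVP, in electronic energy, moves the barrier, counted from the reactant at its lowest located minimum, by 0.1 kcal/mol, which counts as about the same.

Where does the step lead? The path ends with a reaction energy in electronic energy between the minima at the two ends of the path at ωB97M-V/def2-TZVP//B3LYP-D3(BJ)/def2-SVP in the gas phase that comes to 7.6 kcal/mol. The calculation also holds a reaction energy in electronic energy between the separate, relaxed molecules of the two sides at ωB97M-V/def2-TZVP//B3LYP-D3(BJ)/def2-SVP in the gas phase that comes to 8.4 kcal/mol. The blind forecast of 1.0 kcal/mol for the reaction energy in electronic energy between the separate, relaxed molecules of the two sides at ωB97M-V/def2-TZVP//B3LYP-D3(BJ)/def2-SVP in the gas phase lies 7.4 kcal/mol under the calculated value.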